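Groups at the reacting atoms, read straight off the drawing `CC(=O)[C:2]#[N+:5][O-:9].CC[C:6]#[CH:1]>>CC[c:6]1[c:2](C(C)=O)[n:5][o:9][cH:1]1`: an acetyl group sits on C2, an ethyl group on C6, one hydrogen on C1, and N5 and O9 carry no substituent. The step drawn here, read from left to right, is a 1,3-dipolar cycloaddition of a nitrile oxide to an alkyne.

The nitrile oxide is a chain of three heavy atoms, C2, N5 and O9, with C2 triply bonded to N5 and N5 singly bonded to O9. N5 carries a formal plus charge and O9 a formal minus charge. The carbonyl carbon of the acetyl group is bonded directly to C2, and its carbon-oxygen double bond stays outside the set of bonds that change. The alkyne is a terminal one: C6 and C1 share the triple bond, C1 is the end carbon with its hydrogen, and C6 carries the ethyl chain. The two ends of the three-atom chain, C2 and O9, meet the two alkyne carbons. The pairing as drawn is carbon to carbon and oxygen to carbon: C2-C6 is a new bond, and O9-C1 is a new bond. That puts the oxygen on the hydrogen-bearing end of the alkyne and C2 on the ethyl-bearing end. Two bonds form, and nothing is drawn as breaking. C2-N5 drops to a double bond in the Kekulé drawing of the product, and C6-C1 drops to a double bond there as well. The product is a neutral five-membered ring closed by the two new bonds, with the formal charges gone; C2 now bears the acetyl group, C6 the ethyl group and C1 its hydrogen.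

Barriers from the separated molecules, in electronic energy, in the gas phase, on geometries optimised at B3LYP-D3(BJ)/def2-SVP. At B3LYP-D3(BJ)/def2-SVP this step's barrier is 8.6 kcal/mol, at ωB97M-V/def2-TZVP 13.4 kcal/mol: a move by +4.8 kcal/mol. Among the 107 steps of its class computed alike the median move is +4.4 kcal/mol; between +3.4 kcal/mol and +6.1 kcal/mol lie eight of ten: this step lies inside that span. Add the class's median to a barrier at B3LYP-D3(BJ)/def2-SVP: in eight of ten or more of these steps the sum lay within 1.7 kcal/mol of the barrier at ωB97M-V/def2-TZVP; on a next step of the class allow for as much. Tried on this step: 13.0 kcal/mol expected, 13.4 kcal/mol found at ωB97M-V/def2-TZVP: off by 0.4 kcal/mol, inside the allowance.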